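We begin with the groups beside the moving bond. On the left of our board stands `COc1ccc(-c2cnc3c(c2)ns[c:3]3[NH:4][C:5](C)=[O:2])cc1OC`, molecule A: a methyl sits on the carbonyl carbon C5, and N4 carries H4 and C3, a ring carbon of an isothiazole fused to a pyridine, with sulfur bonded to C3. Beside it stands `O=c1c2ccccc2[c:9]([NH:10][C:7]([c:8]2[cH:11]cc[o:12]2)=[O:13])nn1-c1ccccc1`, molecule B: a furan ring joins the carbonyl carbon C7 through C8, with the ring oxygen O12 bonded to C8, and N10 carries H10 and C9, a ring carbon of a phthalazinone with a ring nitrogen as its neighbour. Out at the edges, a dimethoxyphenyl ring hangs on the pyridine of molecule A, and a phenyl ring sits on a ring nitrogen of molecule B.

In each the step is a turn about the carbon-nitrogen bond in an N-aryl amide. Each nitrogen holds a hydrogen, a carbonyl carbon and a carbon of a fused heteroaromatic ring. The differences lie in that fused ring and on the acyl side, where molecule B carries a furan with its oxygen O12 and molecule A carries a methyl. Both energies and geometries rest on a neural network potential, OrbMol v2. We watch the same things in each: the bond itself, the neighbours that swap, and the ring that swings along.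

We take molecule A first. Before the turn C3 of molecule A stands on the side of O2, and after the turn H4 does. C5-N4 of molecule A goes from 1.37 Å before the turn to 1.47 Å at the transition state and to 1.39 Å after the turn. C3-N4 of molecule A turns as well on the way. Barriers count from the starting minimum, in gas-phase electronic energy. On the board goes a 19.7 kcal/mol barrier for molecule A. A single starting conformer stands behind each barrier. The second minimum of molecule A sits 7.7 kcal/mol above the first.

We turn to molecule B. C9 and H10 of molecule B trade places: C9 is on the side of O13 before the turn, H10 after the turn. At the saddle point C9 and H10 of molecule B straddle the carbonyl plane and lean toward O13. The torsion angle O13-C7-N10-H10 of molecule B is about -165° before the turn, 79° at the saddle and about 5° after the turn. The torsion angle O13-C7-N10-C9 of molecule B reads -58° at the saddle, against about -10° before the turn and about -150° after the turn. At the transition state C7-N10 of molecule B comes to 1.45 Å; it is 1.37 Å before the turn and 1.39 Å after the turn. The total of the bond angles around N10 of molecule B reads about 345° at the saddle, against 355° before the turn and 353° after the turn. At the saddle point C7-C8 of molecule B comes to 1.46 Å; it is 1.47 Å before the turn and 1.47 Å after the turn. The contact H10···O12 of molecule B goes from 2.3 Å before the turn to 3.2 Å at the saddle point and to 3.8 Å after the turn. The tilt about C7-C8, counted from flat, of molecule B goes from about 0° before the turn to about 0° at the saddle and to about 20° after the turn. The group joined through N10-C9 of molecule B turns as well. We pencil in a 14.5 kcal/mol barrier for molecule B. The end of molecule B lies 3.1 kcal/mol above the start. The potential imitates ωB97M-V with def2-TZVPD. The board also carries a return barrier of molecule B of 11.4 kcal/mol. Each molecule has a single located transition state here, and more may exist.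

Now we set the pair side by side. Molecule B passes over a barrier 5.2 kcal/mol lower than that of molecule A. We keep the fused rings and the acyl groups in view as we read that comparison. These are different molecules, so a gap in barrier need not come from the axis alone.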